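A: On seeing `CN(C)C(=O)[C:3]1=[CH:8][CH2:7][C:6](=[O:5])[CH2:1]1`, the forecaster thought of a cheletropic loss of carbon monoxide. The ring has five members, the ketone carbon C6 sits between the methylene carbons C1 and C7, and the ring double bond C8-C3 lies opposite it.

B: What has to happen, read off the drawing alone?

A: C7-C6 breaks and C1-C6 breaks. C7-C8 rises to a double bond, C3-C1 rises to a double bond, and C8-C3 drops to a single bond. The products are the diene `C=CC(=C)C(=O)N(C)C` and `[C-]#[O+]`.

B: How did the forecaster get from there to a barrier?

A: The forecaster reasoned that the departure would be orbital-allowed and would pass over a single transition state. It reasoned that the cost would still be considerable, since two sigma bonds should have to stretch before the new pi bonds and the carbon monoxide bond pay anything back.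

B: And the dimethylamide group on C3?

A: The forecaster argued that it should conjugate with the developing diene and, mistakenly, with allylic character on the amide side as that side loosens (C3 is the middle carbon of that allyl unit, so its charge or radical cannot spread into the amide). It therefore expected C1-C6 to be the more stretched of the two breaking bonds at the saddle point. The forecaster judged that the amide should change the barrier only slightly.

B: Where along the way would the saddle point sit?

A: The forecaster pictured both bonds clearly stretched and the carbonyl moving toward a triple bond, with the diene expected to be still unfinished. It concluded that the transition state would be central.

B: Then the optimised geometry. Where do the two bonds start?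

A: The ring begins with C7-C6 measuring 1.54 Å at the reactant end of the path and C1-C6 measuring 1.53 Å.

B: And C7-C6 at the top?

A: The saddle point, which carries a single imaginary frequency of 485i cm-1, has C7-C6 measuring 2.23 Å at the transition state. The forecast of 2.08 Å for C7-C6 is 0.15 Å shorter than the calculated value and counts as a hit.

B: The amide side?

A: There the structure shows C1-C6 measuring 2.05 Å. On this second distance, the forecast of 2.22 Å for C1-C6 is 0.17 Å longer than the calculated value. The guess that C1-C6 would be the more stretched of the two breaking bonds does not hold.

B: What do bond orders add? State the convention.

A: For what comes next, charges are IAO charges and bond orders are Wiberg bond orders in the IAO basis, at B3LYP-D3(BJ)/def2-SVP. In those terms the bond order of C7-C6 at the transition state, 0.34, is smaller than that of C1-C6, 0.44.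

B: How does the rest of the ring look at that point?

A: The carbon frame has a C7-C8 bond order of 1.49 at the transition state, a C3-C1 bond order of 1.37 and a C8-C3 bond order of 1.36. The departing fragment has a C6-O5 bond order of 2.28.

B: How far have the breaking bonds come?

A: Counted in bond order, the two breaking bonds have made 59% of their change in bond order on average. Along the path the bonds change in one stage. The blind forecast that the transition state would be central holds: the saddle point is central.

B: Now energies. Which convention applies?

A: A note before them: unless something else is named, an energy here is an electronic energy with zero-point energy at ωB97M-V/def2-TZVP on geometries from B3LYP-D3(BJ)/def2-SVP in the gas phase, and a barrier is counted from the reactant at its lowest located minimum. The overall change is a 21.1 kcal/mol reaction energy in electronic energy with zero-point energy between the separate, relaxed molecules of the two sides at ωB97M-V/def2-TZVP//B3LYP-D3(BJ)/def2-SVP in the gas phase.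

B: Does a continuum of solvent touch the barrier?

A: In the calculation, going from the gas phase to the SMD (solvation model based on density) continuum model of toluene at B3LYP-D3(BJ)/def2-SVP, in electronic energy, raises the barrier, counted from the reactant at its lowest located minimum, by 3.4 kcal/mol. Likewise going from the gas phase to the SMD (solvation model based on density) continuum model of acetonitrile at B3LYP-D3(BJ)/def2-SVP, in electronic energy, raises the barrier, counted from the reactant at its lowest located minimum, by 4.3 kcal/mol.

B: And the height of the barrier itself?

A: The climb from the ring ketone is a barrier in electronic energy with zero-point energy above the reactant at its lowest located minimum at ωB97M-V/def2-TZVP//B3LYP-D3(BJ)/def2-SVP in the gas phase that comes to 51.1 kcal/mol. The blind forecast of 46.0 kcal/mol for the barrier in electronic energy with zero-point energy above the reactant at its lowest located minimum at ωB97M-V/def2-TZVP//B3LYP-D3(BJ)/def2-SVP in the gas phase lies 5.1 kcal/mol under the calculated value.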